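Question: for the step `O=[S:7]1(=O)[CH2:3][C:6](Br)=[C:2](C(F)(F)F)[CH2:5]1>>O=[S:7]=O.FC(F)(F)[C:2]([C:6](Br)=[CH2:3])=[CH2:5]`, which bonds change, how do they change along the path, how high is the barrier, and where does the transition state lie?

Answer. The reactant is a five-membered ring made of S7, C3, C6, C2 and C5. S7 carries two oxygens and is bonded to the two methylene carbons C3 and C5. C3 is bonded to C6, which bears the bromine. C5 is bonded to C2, which bears the trifluoromethyl group. The one double bond of the ring joins C2 and C6, so both substituents sit on the alkene carbons and neither sits on a carbon bonded to sulfur. C3 and C5 each carry two hydrogens, while C2 and C6 carry none. On the right-hand side S7 stands apart with both its oxygens as sulfur dioxide, and C3, C6, C2 and C5 form an open chain with a methylene end at each terminus. The bromine and the trifluoromethyl group stay on their carbons. Reading the two sides against each other, C3-S7 and C5-S7 break, C3-C6 rises to a double bond, C2-C5 rises to a double bond, and C6-C2 drops to a single bond.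

The step drawn here, read from left to right, is a cheletropic loss of sulfur dioxide from a 3-sulfolene to a diene.

From the structures alone, the forecaster reasoned that both carbon-sulfur bonds would break in one event. It expected a single transition state with no intermediate. The forecaster thought that the trifluoromethyl group and the bromine pull electron density out of the pi system. That pull should make the forming diene less willing to donate into the departing sulfur and should push the barrier up. For the sequence, the forecaster reasoned that a carbon losing sulfur would take on partial positive character. It argued that the trifluoromethyl group on C2 would strongly disfavor such character at the neighbouring C5, whereas the bromine on C6 should be milder. So C3-S7 should lengthen ahead of C5-S7. The transition state should sit roughly midway along the bond changes.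

Now the calculation, followed from the reactant end of the path toward the product end. One convention comes here: unless something else is named, an energy here is an electronic energy at B3LYP-D3(BJ)/def2-SVP in the gas phase, and a barrier is counted from the minimum at the reactant end of the path. Charges are IAO charges and bond orders are Wiberg bond orders in the IAO basis. The bonds to watch are the two that hold S7 to the carbon chain.

At what distances do C3-S7 and C5-S7 stand on the way up, and what is the energy there? At 26% of the stretch of the path in which the bonds change the electronic energy at B3LYP-D3(BJ)/def2-SVP in the gas phase is 15.1 kcal/mol above the minimum at the reactant end of the path, with C3-S7 at 2.00 Å (bond order 0.60), C5-S7 at 2.15 Å (0.53).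

Where does the highest point of the path come? The transition state comes at 46% of the stretch of the path in which the bonds change. The blind forecast that the transition state would be central holds: judged by how far the bond changes have come, the transition state is central.

How high is that point? For this summit the calculation gives a barrier of 20.9 kcal/mol in electronic energy above the minimum at the reactant end of the path at B3LYP-D3(BJ)/def2-SVP in the gas phase. Beside it stands a barrier of 34.8 kcal/mol in electronic energy above the minimum at the reactant end of the path at ωB97M-V/def2-TZVP//B3LYP-D3(BJ)/def2-SVP in the gas phase. The blind forecast of 36.0 kcal/mol for the barrier in electronic energy above the minimum at the reactant end of the path at B3LYP-D3(BJ)/def2-SVP in the gas phase came out 15.1 kcal/mol too high.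

Do the two carbon-sulfur bonds change together or one behind the other? Each bond has its own mark on the stretch. C3-S7 reaches half of its change at 48% of the stretch of the path in which the bonds change. C5-S7 reaches half of its change at 40% of that stretch. The blind forecast that C3-S7 would change before C5-S7 along the path has the numbers leaning against it: they put C5-S7 ahead, though not by enough on every measure for a firm call.

The profile as a whole comes next: the forecast that the path would run in one stage holds: the path runs in one stage.

Last, the same two distances and bond orders on the other side of the transition state. At 75% of the stretch of the path in which the bonds change the electronic energy at B3LYP-D3(BJ)/def2-SVP in the gas phase is 13.6 kcal/mol above the minimum at the reactant end of the path, with C3-S7 at 2.61 Å (bond order 0.12), C5-S7 at 2.75 Å (0.07). The point at 75% of that stretch is not the path's end: its energy stands 13.2 kcal/mol above the minimum at the product end of the path. The step has a reaction energy of 0.4 kcal/mol in electronic energy between the minima at the two ends of the path at B3LYP-D3(BJ)/def2-SVP in the gas phase. A basis as small as def2-SVP describes oxidised sulfur poorly. B3LYP-D3(BJ)/def2-SVP puts this step's reaction energy too low: on the same geometries ωB97M-V/def2-TZVP gives +12.2 kcal/mol.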